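The reaction as drawn is `C/[C:6](O)=[C:5](/N)[CH:1]=O>>C[CH:6](O)[C:5](N)=[C:1]=O`: C6 bears a hydroxyl group and a methyl group, its double-bond partner C5 bears an amino group, and C5 is joined to C1, which bears a carbonyl oxygen and H1. A carbon-hydrogen bond forms, a carbon-hydrogen bond breaks, a carbon-carbon single bond becomes a double bond and a carbon-carbon double bond becomes a single bond: this pattern the step shares with the other members of its class, steps that start from one molecule, all from a public data set, all recomputed at one level. In the steps of one class the same bonds change and the same ones share an atom; the members have at most 8 non-hydrogen atoms. The reactant is one open-chain molecule, an aldehyde whose carbonyl carbon C1 is attached to the alkene carbon C5. Neither alkene carbon bears a hydrogen, and H1 is the single hydrogen on C1. C1 and C6 are linked only through C5. The C1-H1 bond breaks and the C6-H1 bond forms. In the same step C5-C1 rises to a double bond and C6-C5 drops to a single bond. At the saddle point H1, C1, C5 and C6 make up a ring of four atoms. The product `C[CH:6](O)[C:5](N)=[C:1]=O` is a ketene: C1 now carries double bonds to C5 and to oxygen, and C6, a saturated carbon, bears the former H1 beside the hydroxyl and methyl groups. C6 now bears four different groups, and the drawing assigns it no configuration. Measured from the minimum at the reactant end of the path, the two barriers share one level, B3LYP-D3(BJ)/def2-SVP, which also gave geometries and harmonic frequencies; the gas counts as ideal, 1 atm, 298.15 K; in this class one molecule passes through the saddle point. The Gibbs free energy of activation is the electronic barrier plus the changes in zero-point energy and thermal enthalpy, plus the entropy term, which is minus the temperature times the change in entropy. For this step the calculation gives 65.1 kcal/mol in electronic energy and 61.7 kcal/mol in free energy: its correction is -3.4 kcal/mol. 194 of this class's steps give a median correction of -3.8 kcal/mol; their middle four fifths span -4.5 kcal/mol to -2.9 kcal/mol; the step told here lies inside that range. A margin of 0.9 kcal/mol around the electronic barrier less 3.8 kcal/mol took in at least four in five of these steps: keep it for a further step. On this step the rule predicts 61.3 kcal/mol, the calculation finds 61.7 kcal/mol, 0.4 kcal/mol away, inside the margin.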